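In `C[NH:6][C:9](=O)NC[CH:7]=[O:4]>>C[NH:6][CH:7]1CN[C:9](=O)[O:4]1`, N6 carries a methyl group and one hydrogen and is bonded to C9, the carbonyl carbon of a urea, while C7 is the carbon of an aldehyde group, with one hydrogen, a double bond to O4 and a bond to a methylene carbon. That methylene carbon is attached to the second urea nitrogen, which bears one hydrogen and is bonded to C9, so two atoms, this nitrogen and the methylene carbon, lie between C9 and C7. Its class: steps of two public data sets, computed anew, in which bonds between the same elements form, break and change their order in the same pattern. The reactant `C[NH:6][C:9](=O)NC[CH:7]=[O:4]` is an open chain and holds no ring. Four bonds change, all among C7, O4, C9 and N6. The bond C9-N6 breaks, which takes the methylamino group off the urea carbon, and C7-N6 forms, which puts that group on the aldehyde carbon. C9-O4 forms, and C7-O4 drops to a single bond. N6 and O4 thus exchange partners: N6 passes from C9 to C7, and O4, still bonded to C7, gains C9. At the saddle point C7, O4, C9 and N6 form a ring of four atoms. No hydrogen changes its atom: N6 keeps its hydrogen and its methyl group, and C7 keeps its hydrogen. The product `C[NH:6][CH:7]1CN[C:9](=O)[O:4]1` is a five-membered cyclic carbamate. C7 now bears O4, N6, one hydrogen and the methylene carbon, and C9 bears its carbonyl oxygen, the second nitrogen and O4. Counted from the minimum at the reactant end of the path: electronic energies, gas phase, geometries from B3LYP-D3(BJ)/def2-SVP throughout. This step's barrier is 43.7 kcal/mol at B3LYP/def2-SVP and 42.7 kcal/mol at B3LYP-D3(BJ)/def2-SVP: it moves by -1.0 kcal/mol. That move has a median of -0.3 kcal/mol in its class (96 steps computed alike) and runs from -1.0 kcal/mol to +0.2 kcal/mol in eight of ten: this step lies at the lower edge of that span. A small median move, -0.3 kcal/mol: what counts on a next step of this class computed alike is the allowance, 0.7 kcal/mol around the barrier at B3LYP/def2-SVP with the median added: it held in eight of ten or more of these steps. For this step too the sum came within the allowance: 43.4 kcal/mol, 0.7 kcal/mol from its barrier at B3LYP-D3(BJ)/def2-SVP; taken as it is, the barrier at B3LYP/def2-SVP misses that at B3LYP-D3(BJ)/def2-SVP by 1.0 kcal/mol; this step is itself among the 96 steps counted.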